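`C[C@@:8]12C[C@@H](C3CCC3)[C@@H:2]([N:4]=[N:7]1)[N:9]=[N:6]2`

C8 carries the methyl group. It is bonded to N6, N7 and a ring methylene. C2 carries one hydrogen and is bonded to N4 and N9. The ring carbon next to C2 holds the cyclobutyl group. N4-N7 and N6-N9 are the two azo bridges between C8 and C2.

Now the change. C8-N6 and N9-C2 break in the same step. The N6-N9 unit leaves as `N#N`. C8-N7 rises to a double bond. C2-N4 rises to a double bond. N4-N7 drops to a single bond. What stays is `C[C:8]1=[N:7][N:4]=[CH:2][C@H](C2CCC2)C1`, a six-membered ring.

How high is the climb? The forecaster pictured a concerted loss of dinitrogen from a rigid cage. It reasoned that the opening p orbitals on C8 and C2 would be stabilised by the neighbouring nitrogen lone pairs and double bonds. That conjugation should lower the barrier, and the forecaster judged the fragmentation comparatively easy. The forecaster reasoned that the new triple bond, the opened cage and the conjugated product should make the step strongly downhill.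

I fix the convention now: energies are given in electronic energy at ωB97M-V/def2-TZVP//B3LYP-D3(BJ)/def2-SVP in the gas phase, unless something else is named, and a barrier is counted from the reactant at its lowest located minimum. For the saddle point I write down a barrier in electronic energy above the reactant at its lowest located minimum at ωB97M-V/def2-TZVP//B3LYP-D3(BJ)/def2-SVP in the gas phase that comes to 12.8 kcal/mol. The blind forecast of 23.0 kcal/mol for the barrier in electronic energy above the reactant at its lowest located minimum at ωB97M-V/def2-TZVP//B3LYP-D3(BJ)/def2-SVP in the gas phase was 10.2 kcal/mol too high.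

Now the two ends of the step. Here I note a reaction energy in electronic energy between the separate, relaxed molecules of the two sides at ωB97M-V/def2-TZVP//B3LYP-D3(BJ)/def2-SVP in the gas phase that comes to -34.6 kcal/mol. The blind forecast of -50.0 kcal/mol for the reaction energy in electronic energy between the separate, relaxed molecules of the two sides at ωB97M-V/def2-TZVP//B3LYP-D3(BJ)/def2-SVP in the gas phase was 15.4 kcal/mol too low.

Next I keep the geometries and change the method. Keeping the structures of the saddle point and of the minima on both sides as B3LYP-D3(BJ)/def2-SVP gave them, the barrier in electronic energy above the reactant at its lowest located minimum in the gas phase is 9.9 kcal/mol at B3LYP-D3(BJ)/def2-SVP, 9.8 kcal/mol at B3LYP-D3(BJ)/6-31G(d), 14.3 kcal/mol at ωB97X-D/def2-SVP and 12.8 kcal/mol at ωB97M-V/def2-TZVP. I take the shifts one at a time. Set against B3LYP-D3(BJ)/def2-SVP, B3LYP-D3(BJ)/6-31G(d)//B3LYP-D3(BJ)/def2-SVP moves the barrier, counted from the reactant at its lowest located minimum, by 0.1 kcal/mol, which counts as about the same, both in electronic energy in the gas phase. Then the remaining one: set against B3LYP-D3(BJ)/def2-SVP, ωB97X-D/def2-SVP//B3LYP-D3(BJ)/def2-SVP raises the barrier, counted from the reactant at its lowest located minimum, by 4.4 kcal/mol, both in electronic energy in the gas phase.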